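In `C/[N:9]=[CH:4]\O.C=[CH:8][N:2](C)C>>C=[CH:8][N:9](C)[CH:4](O)[N:2](C)C`, the drawing shows what stands at the reacting atoms: a methyl group on N9, a hydroxyl group and a hydrogen on C4, and on N2 two methyl groups beside the vinyl group that it carries through C8.

A class here gathers steps in which the same bonds change; in this step two carbon-nitrogen bonds form, a carbon-nitrogen bond breaks and a carbon-nitrogen double bond becomes a single bond; its fellow members are steps that start from two molecules, from a public data set, recomputed here. Of a structure only the changing bonds, and which of them have an atom in common, decide on membership; 10 non-hydrogen atoms is the largest member's size.

One molecule is an imine whose carbon carries a hydroxyl group: N9 and C4 share the carbon-nitrogen double bond. The other is an enamine: its nitrogen, N2, is bonded directly to C8, the vinyl carbon that bears the hydrogen, and the methylene end stands next to C8. At the saddle point, N2, C4, N9 and C8 form a ring of four atoms. N2-C8 breaks, so the vinyl group parts from the dimethylamino nitrogen. C8-N9 forms, which places the vinyl group on the imine nitrogen. N2-C4 forms, which joins the dimethylamino nitrogen to the carbon with the hydroxyl group. C4-N9 drops to a single bond. In the product, C4 bears two nitrogens, the hydroxyl group and its hydrogen; N9 bears its methyl group, C8 and C4; N2 bears its two methyl groups and C4.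

In this class two molecules meet at the saddle point; level, geometries and harmonic frequencies: B3LYP-D3(BJ)/def2-SVP, gas phase; both barriers count from the separated molecules. To the electronic barrier is added the change in zero-point energy, the energy that a molecule's vibrations keep even at absolute zero. The electronic barrier of this step, 51.5 kcal/mol, becomes 52.8 kcal/mol with zero-point energy: the correction amounts to +1.3 kcal/mol. In the 102 steps counted for this class the median correction is +1.2 kcal/mol, four in five from +0.1 kcal/mol to +1.9 kcal/mol; this step's correction lies inside that range. Adding 1.2 kcal/mol to the electronic barrier of each of these steps gave the one with zero-point energy to within 1.1 kcal/mol in at least four cases in five: the margin to keep. For this step the sum is 52.7 kcal/mol, the computed barrier 52.8 kcal/mol: a gap of 0.1 kcal/mol, inside the margin.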